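The bonds to be made and broken are read by their atom labels from the reaction as drawn, `F/[CH:1]=[CH:7]/[CH:9]=[CH2:3].O=C(C(F)(F)F)[CH:5]=[CH2:2]>>O=C(C(F)(F)F)[C@H:5]1[C@@H:1](F)[CH:7]=[CH:9][CH2:3][CH2:2]1`.

As drawn, from left to right, this step is a Diels-Alder reaction.

Two molecules stand on the left. The diene `F/[CH:1]=[CH:7]/[CH:9]=[CH2:3]` is an open chain of four carbons, C1, C7, C9 and C3, with double bonds at C7-C1 and C3-C9; C1 carries a fluorine atom, and C3 is a methylene end. The dienophile `O=C(C(F)(F)F)[CH:5]=[CH2:2]` has its double bond at C2-C5; C5 carries the trifluoroacetyl group, and C2 is a methylene end. One molecule stands on the right: `O=C(C(F)(F)F)[C@H:5]1[C@@H:1](F)[CH:7]=[CH:9][CH2:3][CH2:2]1`, a six-membered carbon ring.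

Two bonds form, C3-C2 and C1-C5, each joining a carbon of the diene to a carbon of the dienophile. The new bond C3-C2 links the two methylene ends, and the new bond C1-C5 links the carbon bearing fluorine to the carbon bearing the trifluoroacetyl group. No atoms are parted from each other in this step: what is lost is the double-bond character of three bonds. C7-C1, C3-C9 and C2-C5 each drop to a single bond, while C9-C7 rises to a double bond. In the drawn product, C1 and C5 are neighbouring stereocentres, each with its configuration specified.

Geometries, harmonic frequencies and energies are all computed at B3LYP-D3(BJ)/def2-SVP in the gas phase; both reaction energies are taken between the separate, relaxed molecules of the two sides, the reactant side's energy being taken off the product side's; in this class two molecules become one; 298.15 K, every species an ideal gas at 1 atm. A correction of +19.5 kcal/mol leads from this step's reaction energy of -46.0 kcal/mol in electronic energy to -26.5 kcal/mol in free energy. By itself the entropy term is +15.6 kcal/mol: of two molecules' translation and rotation only one molecule's is left in the product; the rest of the correction, +3.9 kcal/mol, is zero-point energy and thermal enthalpy. Over all 22,021 computed steps in which two molecules become one, whatever their class, none larger than 28 non-hydrogen atoms, around a median of +18.1 kcal/mol, four in five of the corrections lie from +16.1 kcal/mol to +19.7 kcal/mol; without a class to go by, the estimate is the electronic reaction energy plus 18.1 kcal/mol, give or take 2.0 kcal/mol. That margin comes from the classes counted, most of them cycloadditions, and does not hold for every class: many steps that join two molecules add only about 15 kcal/mol. In this class by itself 4,078 steps are counted: a median correction of +18.9 kcal/mol, with four in five from +17.3 kcal/mol to +19.7 kcal/mol; the step told here stands inside that range. Knowing the class sharpens the estimate: add 18.9 kcal/mol to the electronic reaction energy of a further step to reach the one in free energy, margin 1.6 kcal/mol, that range's farthest reach from its median; both margins are on the correction between the two kinds of energy, neither on the level's own error. For this step the coarser estimate is -27.9 kcal/mol, the computed value -26.5 kcal/mol: 1.4 kcal/mol away, inside the coarser rule's margin of 2.0 kcal/mol. With the class's median instead, -46.0 kcal/mol plus 18.9 kcal/mol makes -27.1 kcal/mol, 0.6 kcal/mol away from the computed -26.5 kcal/mol, inside the class's margin of 1.6 kcal/mol; of the two the class's rule lands nearer.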